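The bonds that have to be made and broken carry their atom labels in the reaction as drawn: `CC(C)OC(=O)[CH:10]=[CH2:1].C[C:8](=[O:4])[O:6][OH:7]>>CC(C)OC(=O)[C@@H:10]1[CH2:1][O:7]1.C[C:8]([OH:4])=[O:6]`. The step drawn here, read from left to right, is an epoxidation of an alkene by a peracid (the Prilezhaev reaction). The alkene is isopropyl acrylate, `CC(C)OC(=O)[CH:10]=[CH2:1]`, and its partner is peracetic acid, `C[C:8](=[O:4])[O:6][OH:7]`. The products are an epoxide with a three-membered ring, `CC(C)OC(=O)[C@@H:10]1[CH2:1][O:7]1`, and acetic acid, `C[C:8]([OH:4])=[O:6]`. New on the product side are C1-O7 and C10-O7, which tie O7 to both alkene carbons, and H7-O4. Gone are O7-O6 and O7-H7: O7 leaves the peracid, and H7 passes from O7 to O4. C1-C10 drops to a single bond. On the left, O7 is the end oxygen of the peroxide chain, bonded to O6 and H7. C1 is a methylene end, with two hydrogens. C10 carries one hydrogen and the isopropyl ester group, and it is a stereocentre in the drawn epoxide. C8 carries a methyl group. Its carbonyl oxygen on the left is O4, and O6 is its single-bonded oxygen. On the right, O6-C8 rises to a double bond, and C8-O4 drops to a single bond, with O4 bearing the former H7. One set of geometries, optimised at B3LYP-D3(BJ)/def2-SVP, serves both levels; reaction energies are differences between the separate, relaxed molecules of the two sides; the energies are electronic, in the gas phase. From M06-2X/def2-TZVP to ωB97M-V/def2-TZVP this step's reaction energy goes from -49.9 kcal/mol to -46.1 kcal/mol: a shift of +3.8 kcal/mol. Over 503 counted steps of this class, the shift has its median at +3.1 kcal/mol; +2.5 kcal/mol to +3.8 kcal/mol holds eight of ten; this step, one of those counted, lies at the upper end of that span. As to a further step of the class, the estimate of the reaction energy at ωB97M-V/def2-TZVP is the value at M06-2X/def2-TZVP plus 3.1 kcal/mol, usually to within 0.7 kcal/mol, as far as that span reaches from the median; such a margin covers the move from one level to the other and says nothing of the error left at the second. On this step: -49.9 kcal/mol plus 3.1 kcal/mol gives -46.8 kcal/mol, where ωB97M-V/def2-TZVP gives -46.1 kcal/mol; the difference, 0.7 kcal/mol, is inside the margin.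

How often such an estimate holds was counted on some computed cases of the class; for further cases it may hold less often.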